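The bonds to be made and broken are read from the reaction as drawn, `C[C:2](=[CH2:6])[C-:1](c1ccccc1)[N+:5](C)=[CH2:8]>>C[C:2]1=[C:1](c2ccccc2)[N:5](C)[CH2:8][CH2:6]1`. The step drawn here, read from left to right, is a 1,5-electrocyclisation of a C-vinyl azomethine ylide. The new bond is C8-C6, a single bond between two methylene carbons that share no bond in the reactant. C2-C6 drops to a single bond, N5-C8 drops to a single bond, and C1-C2 rises to a double bond. No pair of atoms bonded in the reactant comes apart. In the reactant, the atoms C6, C2, C1, N5 and C8 form an open chain with double bonds at both of its ends. C1 carries the phenyl group and the formal negative charge. N5 carries a methyl group and the formal positive charge. C2 carries the other methyl group. The product is neutral, with no formal charge on any atom. Its chain has closed to a five-membered ring of four carbons and one nitrogen. In that ring, the double bond joins C1, with its phenyl group, to C2, with its methyl group. N5 has three single bonds, to C1, to C8 and to its methyl group, and C6 and C8 are the two neighbouring methylene carbons.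
Electronic energies in the gas phase are used throughout; the two levels differ in how the energy is computed, not in the structures: the geometries are those of B3LYP-D3(BJ)/def2-SVP; each reaction energy is taken between the reactant and the product, each at its lowest located minimum. This step's reaction energy is -46.8 kcal/mol at M06-2X/def2-TZVP and -51.0 kcal/mol at ωB97M-V/def2-TZVP, a shift of -4.2 kcal/mol. In this class, with 169 steps counted, the same change of level shifts the reaction energy by -3.5 kcal/mol in the median, by -4.4 kcal/mol to -2.1 kcal/mol in eight of ten; this step, one of those counted, lies inside that span. For a further step in this class, the reaction energy at ωB97M-V/def2-TZVP is estimated as the one at M06-2X/def2-TZVP less 3.5 kcal/mol, give or take 1.4 kcal/mol (how far that span reaches from its median); such a margin covers the move from one level to the other and says nothing of the error left at the second. Worked on this step, -46.8 kcal/mol less 3.5 kcal/mol makes -50.3 kcal/mol; the calculation at ωB97M-V/def2-TZVP has -51.0 kcal/mol; the two values lie 0.7 kcal/mol apart, inside the margin; if the 3.5 kcal/mol is left out, the gap comes to 4.2 kcal/mol.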